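In both reactions the same ring, `Cc1ccc(C)o1`, meets an aldehyde, and the atoms that react carry the same labels. The fluoro reaction as drawn is `C[c:2]1o[c:1](C)[cH:3][cH:5]1.FC[CH:4]=[O:8]>>C[C@:2]12O[C@:1](C)([CH:3]=[CH:5]1)[O:8][C@@H:4]2CF`, and the methoxymethyl reaction is `C[c:2]1o[c:1](C)[cH:3][cH:5]1.COCC[CH:4]=[O:8]>>COCC[C@@H:4]1[C@@:2]2(C)O[C@:1](C)([CH:3]=[CH:5]2)[O:8]1`. Reading the drawings, C2-C4 forms and C1-O8 forms. C4-O8 drops to a single bond, C2-C5 and C3-C1 drop to single bonds, and C5-C3 rises to a double bond.

One group differs. The aldehyde carbon C4 carries a methylene carbon in both partners. In the fluoro member that carbon bears fluorine, and in the methoxymethyl member it bears a methoxymethyl group. The change sits next to C4, an atom that gains a bond.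

What has to be known? How high is the barrier in each member? Does the group reach C2-C4, the new bond at C4, and does it reach C1-O8 as well? Where does each step end?

Before any number is trusted, its terms need fixing: unless the sentence names something else, read every energy as electronic energy at ωB97M-V/def2-TZVP on geometries from B3LYP-D3(BJ)/def2-SVP in the gas phase and every barrier as measured from the separated molecules. In the calculation, from the methoxymethyl member to the fluoro member the barrier in electronic energy above the separated molecules at ωB97M-V/def2-TZVP//B3LYP-D3(BJ)/def2-SVP in the gas phase goes down by 5.8 kcal/mol, from 22.8 kcal/mol to 17.0 kcal/mol.

A barrier alone leaves the transition states unseen. Each has its reacting atoms in a ring of six atoms, endo. The bond to ask about is C2-C4, at the carbon beside the change; then C1-O8. How long is each one, and how much of its change in bond order has it made? For these questions, bond orders are Wiberg bond orders in the IAO basis, at B3LYP-D3(BJ)/def2-SVP. The calculation finds that the two members are about the same in the C2-C4 distance, the C1-O8 distance, the share of its change in bond order that C2-C4 has made and the share of its change in bond order that C1-O8 has made, all at the transition state.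

Which of the two new bonds has come further within each member? At the transition state of the fluoro member, C1-O8 is less advanced than C2-C4, and at the transition state of the methoxymethyl member, C1-O8 is less advanced than C2-C4. And where along the path does each saddle point stand? In the optimised structures, the transition state is central in both members.

Where does each step end? As computed, the reaction energy in electronic energy between the separate, relaxed molecules of the two sides at ωB97M-V/def2-TZVP//B3LYP-D3(BJ)/def2-SVP in the gas phase for the fluoro member, -4.2 kcal/mol, is lower than that for the methoxymethyl member, -1.6 kcal/mol.

One last question: how does the pair look with the energies from the geometry calculation itself? There, the barrier in electronic energy above the separated molecules at B3LYP-D3(BJ)/def2-SVP in the gas phase for the methoxymethyl member, 21.9 kcal/mol, is higher than that for the fluoro member, 14.7 kcal/mol.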